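`COC(=O)c1ccc([C@H:2]2[CH:1]=[CH:8][CH2:6][C:5](=O)[O:9]2)cc1`

Which bonds of the dihydropyranone ring are lost, which are new, and what stands at the reacting atoms when this molecule splits in two? As drawn, a benzene ring with an ester group in the para position sits on C2, a carbonyl oxygen sits on C5, and C6 is a methylene group between C5 and the alkene carbon C8: `COC(=O)c1ccc([C@H:2]2[CH:1]=[CH:8][CH2:6][C:5](=O)[O:9]2)cc1>>COC(=O)c1ccc(/[CH:2]=[CH:1]/[CH:8]=[CH2:6])cc1.O=[C:5]=[O:9]`. As drawn, from left to right, this step is a retro-hetero-Diels-Alder loss of carbon dioxide from a 3,6-dihydro-2-pyranone to a diene. The reactant is a cyclic ester in which the ring oxygen O9 joins the carbonyl carbon C5 to C2, the one stereocentre of the molecule. The product side holds two molecules. One is the aryl diene, with the chain C2, C1, C8, C6. The other is carbon dioxide, in which C5 carries O9 and the former carbonyl oxygen. Two bonds break: C2-O9 breaks at the carbon that bears the aryl ring, and C6-C5 breaks between the methylene carbon and the carbonyl carbon. C1-C2 rises to a double bond, and C6-C8 rises to a double bond. C8-C1 drops to a single bond, and it becomes the link between the two alkene units of the diene. O9-C5 rises to a double bond. C2 ends as the diene terminus that bears the aryl ring and one hydrogen, with its stereocentre gone and C1-C2 drawn trans. C6 ends as the methylene end of the diene. Geometries, harmonic frequencies and energies are all computed at B3LYP-D3(BJ)/def2-SVP in the gas phase; the two reaction energies told here are taken between the separate, relaxed molecules of the two sides, as the product side's energy less the reactant side's; the class is one in which one molecule becomes two. The electronic reaction energy of this step, -4.3 kcal/mol, becomes -7.8 kcal/mol with zero-point energy: the correction amounts to -3.5 kcal/mol. Zero-point energy is what vibrations hold even at absolute zero; where one molecule splits, some of its vibrations turn into translation and rotation of the two parts, which takes from the product side's zero-point energy. Leaving the class aside and counting all 8,144 computed steps in which one molecule becomes two, none larger than 24 non-hydrogen atoms, the corrections centre on a median of -3.8 kcal/mol, with four in five between -5.0 kcal/mol and -2.4 kcal/mol; without a class to go by, the estimate is the electronic reaction energy less 3.8 kcal/mol, give or take 1.4 kcal/mol. For the 492 steps counted in this class alone the correction has a median of -3.6 kcal/mol and spans -3.9 kcal/mol to -3.3 kcal/mol in four cases of five; the step told here stands inside that range. The reaction energy with zero-point energy of a further step of this class is estimated by its electronic reaction energy less 3.6 kcal/mol, the margin being 0.3 kcal/mol, that range's farthest reach from its median; it is the correction's spread that the margin measures: how accurate the reaction energy is at this level is another matter. For this step the coarser estimate is -8.1 kcal/mol, the computed value -7.8 kcal/mol: 0.3 kcal/mol away, inside the coarser rule's margin of 1.4 kcal/mol. By the class's rule the estimate is -4.3 kcal/mol less 3.6 kcal/mol, or -7.9 kcal/mol: a gap of 0.1 kcal/mol to the computed -7.8 kcal/mol, inside that rule's margin of 0.3 kcal/mol; the nearer estimate is the class's.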